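Here is the step I am looking at, `CS[C:6](=[S:7])[O:3][CH2:9][CH2:2]c1ccoc1>>CS[C:6]([SH:7])=[O:3].c1cc([CH:2]=[CH2:9])co1`: which bonds change, and where on its path does its saddle point lie?

Start with the bonds that have to be made and broken. H2-S7 forms, H2-C2 breaks and C9-O3 breaks. That is one bond formed and two broken. As drawn, from left to right, this step is a Chugaev elimination.

Now let us read the reactant atom by atom, from the left of the drawing. A methyl group sits on a sulfur atom, and that sulfur sits on C6. C6 is the carbon of the thiocarbonyl group: it holds S7 by a double bond and O3 by a single bond. O3 links C6 to the methylene carbon C9. C9 is joined to C2, which is also a methylene carbon, and H2 is one of the two hydrogens on C2. The remaining bond of C2 goes to a furan ring.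

A furan is a five-membered ring with one oxygen. The ring carbon that holds C2 has no bond to that ring oxygen; its two ring neighbours are both carbons.

So what does each reacting atom bear? S7 is a terminal atom in the reactant, with C6 as its only neighbour. C6 bears the methylsulfanyl group, and that group stays on C6 throughout the step. C9 bears two hydrogens and keeps both. C2 bears the furan ring and keeps it, and it keeps its other hydrogen too.

Two molecules come out of the one. The first is `CS[C:6](=[O:3])[SH:7]`, in which C6 still bears the methylsulfanyl group, now with a carbonyl oxygen and a sulfur that carries a hydrogen. The second is `C=Cc1ccoc1`, the same furan ring with a vinyl group on it.

Three further bonds change along the way. C2-C9 rises to a double bond. O3-C6 rises to a double bond. C6-S7 drops to a single bond.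

H2 travels from C2 to S7. At the saddle point the reacting atoms H2, S7, C6, O3, C9 and C2 form a ring of six atoms.

Counted from the minimum at the reactant end of the path, the energies are electronic, at B3LYP-D3(BJ)/def2-SVP in the gas phase; how far a bond has come is measured by the share made of its change in Wiberg bond order from end to end of the path. 38.9 kcal/mol is the barrier, +5.0 kcal/mol the reaction energy. The saddle point has H2-S7 at 1.78 Å (bond order 0.35), H2-C2 at 1.27 Å (bond order 0.54) and C9-O3 at 2.03 Å (bond order 0.34). On the mean the three forming and breaking bonds have come 47% of their way at the saddle point; the 110 steps of its class computed alike show a median of 46%, eight of ten between 41% and 50%: this step lies inside that span. These steps split at their median reaction energy, +5.0 kcal/mol: the less uphill half has its saddle points at a median of 44%, the other half at 47%: in this class the bonds have come less far at the saddle points of the less uphill steps; this step is of the less uphill half. Beside two other classes computed alike, from the most downhill on, each with its median reaction energy and the median of how far the bonds have come at its saddle points: a 1,3-dipolar cycloaddition of a nitrone to an alkyne, 229 steps: -43.2 kcal/mol, 31%; a Diels-Alder reaction of a 2-pyrone with an alkene, 34 steps: -13.6 kcal/mol, 40%; this step's class, 110 steps: +5.0 kcal/mol, 46%. Eight of ten or more of the steps of this step's class keep within 5 points of its median; allow for as much on a next step of the class; less far the less uphill that next step is. At the more reliable ωB97M-V/def2-TZVP the median reaction energy for the Diels-Alder reaction of a 2-pyrone with an alkene would be about -21 kcal/mol in place of -13.6 kcal/mol.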